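Which bonds have to be made and broken in `COc1ccc([C:7]#[N+:6][S-:5])cc1.C[C:3]#[C:2]Br>>COc1ccc(-[c:7]2[n:6][s:5][c:2](Br)[c:3]2C)cc1`? The step drawn here, read from left to right, is a 1,3-dipolar cycloaddition of a nitrile sulfide to an alkyne. Two bonds have to be made, C7-C3 and S5-C2, and you find none that has to be broken outright. What does each molecule bring? The nitrile sulfide, `COc1ccc([C:7]#[N+:6][S-:5])cc1`, holds a chain of three atoms: C7, N6 and S5. C7 is joined to N6 by a triple bond, N6 carries the formal plus charge, and S5, at the end of the chain, carries the formal minus charge. On its other side C7 bears a benzene ring, and that ring has a methoxy group in the para position. The alkyne, `C[C:3]#[C:2]Br`, is a small molecule. Its triple bond runs between C3 and C2; C3 bears a methyl group and C2 bears a bromine atom. Which end meets which? C7 meets C3, the carbon with the methyl group, and S5 meets C2, the carbon with the bromine atom. And the two triple bonds? C7-N6 and C3-C2 are each drawn as triple bonds on the left and as ring bonds on the right. What is new in `COc1ccc(-[c:7]2[n:6][s:5][c:2](Br)[c:3]2C)cc1`? You see a five-membered ring of sulfur, nitrogen and three carbons, and neither formal charge remains. In that ring C2 carries the bromine atom beside the sulfur, C3 the methyl group, and C7 the methoxyphenyl ring. Gas phase, electronic energies, barriers from the separated molecules; the geometries come from B3LYP-D3(BJ)/def2-SVP. From M06-2X/def2-TZVP to ωB97M-V/def2-TZVP this step's barrier goes from 17.1 kcal/mol to 14.8 kcal/mol: by -2.3 kcal/mol. Of its class 298 steps are computed alike: for them that move has a median of -1.8 kcal/mol, and eight of ten lie between -2.5 kcal/mol and -1.2 kcal/mol: this step lies inside that span. A next step of this class computed alike: its barrier at M06-2X/def2-TZVP plus the class's median, give or take 0.7 kcal/mol, is what to expect at ωB97M-V/def2-TZVP: it held in eight of ten or more of these steps. For this step the sum is 15.3 kcal/mol and the barrier at ωB97M-V/def2-TZVP 14.8 kcal/mol: 0.5 kcal/mol apart, within the allowance.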